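Notes on one saddle point, for later use. Reading the drawing `O=c1o[cH:1][cH:7][c:3](-c2ccccc2)[cH:2]1.Cl[C:8]#[CH:9]>>O=C1O[C@H:1]2[CH:7]=[C:3](c3ccccc3)[C@@H:2]1[C:8](Cl)=[CH:9]2`: C1 carries the ring oxygen, C2 sits beside the carbonyl carbon, C3 stands between C2 and C7 and bears the phenyl group, and C7 carries a hydrogen. On the other partner, C8 bears the chlorine and C9 a hydrogen. The step drawn here, read from left to right, is a Diels-Alder reaction of a 2-pyrone with an alkyne. Two new bonds appear in the drawing: C2-C8 forms and C1-C9 forms. In the old ring, C3-C7 rises to a double bond, while C2-C3 and C7-C1 each drop to a single bond. C8-C9 drops from a triple to a double bond.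

How high does this saddle point stand above the two separated molecules? What becomes of that height when the kind of energy changes, and what when the level changes on the same geometries? And what does a solvent model do to it?

Energies are given in electronic energy at ωB97M-V/def2-TZVP//B3LYP-D3(BJ)/def2-SVP in the gas phase, unless something else is named, and a barrier is counted from the separated molecules. On that convention the step has a barrier in electronic energy above the separated molecules at ωB97M-V/def2-TZVP//B3LYP-D3(BJ)/def2-SVP in the gas phase that comes to 24.0 kcal/mol.

Now the kinds of energy, one stop at a time, all for the same saddle point. The first stop is a barrier in electronic energy with zero-point energy above the separated molecules at ωB97M-V/def2-TZVP//B3LYP-D3(BJ)/def2-SVP in the gas phase that comes to 24.5 kcal/mol. The second stop is a barrier in enthalpy above the separated molecules at ωB97M-V/def2-TZVP//B3LYP-D3(BJ)/def2-SVP in the gas phase that comes to 23.9 kcal/mol. The third stop is a barrier in free energy (harmonic, 1 atm) above the separated molecules at ωB97M-V/def2-TZVP//B3LYP-D3(BJ)/def2-SVP in the gas phase that comes to 35.7 kcal/mol. The other standard state gives a barrier in free energy (harmonic, 1 M) above the separated molecules at ωB97M-V/def2-TZVP//B3LYP-D3(BJ)/def2-SVP in the gas phase that comes to 33.8 kcal/mol. The treatment after Grimme places each vibration's entropy between that of a harmonic oscillator and that of a free rotor, the softer the vibration the closer to the rotor, while zero-point energy and enthalpy stay harmonic. That treatment brings a barrier in free energy (low modes after Grimme, 1 atm) above the separated molecules at ωB97M-V/def2-TZVP//B3LYP-D3(BJ)/def2-SVP in the gas phase that comes to 36.4 kcal/mol. At the other standard state stands a barrier in free energy (low modes after Grimme, 1 M) above the separated molecules at ωB97M-V/def2-TZVP//B3LYP-D3(BJ)/def2-SVP in the gas phase that comes to 34.5 kcal/mol.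

Next the structures stay fixed and the method changes. Side by side, with the saddle point and the minima on both sides kept as optimised at B3LYP-D3(BJ)/def2-SVP, the barrier in electronic energy above the separated molecules in the gas phase comes to 19.5 kcal/mol at B3LYP-D3(BJ)/def2-SVP, 22.5 kcal/mol at M06-2X/6-311+G(d,p), 24.9 kcal/mol at M06-2X/def2-TZVP, 26.9 kcal/mol at ωB97X-D/def2-TZVP and 24.0 kcal/mol at ωB97M-V/def2-TZVP. Each of these also has its own shift against the level of the geometry. Taking them in turn, in electronic energy in the gas phase, the change from B3LYP-D3(BJ)/def2-SVP to M06-2X/6-311+G(d,p)//B3LYP-D3(BJ)/def2-SVP raises the barrier, counted from the separated molecules, by 3.0 kcal/mol. Next, in electronic energy in the gas phase, the change from B3LYP-D3(BJ)/def2-SVP to M06-2X/def2-TZVP//B3LYP-D3(BJ)/def2-SVP raises the barrier, counted from the separated molecules, by 5.4 kcal/mol. Then, in electronic energy in the gas phase, the change from B3LYP-D3(BJ)/def2-SVP to ωB97X-D/def2-TZVP//B3LYP-D3(BJ)/def2-SVP raises the barrier, counted from the separated molecules, by 7.4 kcal/mol.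

The solvent models come last, two for each of two solvents. For the first solvent, going from the gas phase to a conductor-like polarizable continuum model of acetonitrile at B3LYP-D3(BJ)/def2-SVP, in electronic energy, moves the barrier, counted from the separated molecules, by 0.5 kcal/mol, which counts as about the same. With its second model, going from the gas phase to the SMD (solvation model based on density) continuum model of acetonitrile at B3LYP-D3(BJ)/def2-SVP, in electronic energy, moves the barrier, counted from the separated molecules, by 0.8 kcal/mol, which counts as about the same. For the second solvent, going from the gas phase to a conductor-like polarizable continuum model of toluene at B3LYP-D3(BJ)/def2-SVP, in electronic energy, moves the barrier, counted from the separated molecules, by 0.3 kcal/mol, which counts as about the same. With its second model, going from the gas phase to the SMD (solvation model based on density) continuum model of toluene at B3LYP-D3(BJ)/def2-SVP, in electronic energy, moves the barrier, counted from the separated molecules, by 0.4 kcal/mol, which counts as about the same.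

What remains is where the path ends, at the bridged product `O=C1O[C@@H]2C=C(Cl)[C@H]1C(c1ccccc1)=C2`. The step has a reaction energy of -38.9 kcal/mol in electronic energy between the minima at the two ends of the path at B3LYP-D3(BJ)/def2-SVP in the gas phase. It also has a reaction energy of -41.8 kcal/mol in electronic energy between the minima at the two ends of the path at ωB97M-V/def2-TZVP//B3LYP-D3(BJ)/def2-SVP in the gas phase.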